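The bonds that have to be made and broken are read off the labelled reaction `O=[S@:5]1[CH2:9][C:8](c2c(F)c(F)c(F)c(F)c2F)=[CH:4][CH2:7][O:6]1>>O=[S:5]=[O:6].Fc1c(F)c(F)c([C:8](=[CH2:9])[CH:4]=[CH2:7])c(F)c1F`. As drawn, from left to right, this step is a retro-hetero-Diels-Alder loss of sulfur dioxide from a sultine to a diene.

The reactant `O=[S@:5]1[CH2:9][C:8](c2c(F)c(F)c(F)c(F)c2F)=[CH:4][CH2:7][O:6]1` is a ring of six atoms, running S5, C9, C8, C4, C7, O6 and back to S5. S5 is a stereocentre as drawn: it bears O6 and C9 in the ring and a doubly bonded oxygen outside it. O6 links S5 to the methylene carbon C7, and C9 is a second methylene group, set between S5 and C8. The one carbon-carbon double bond of the ring is C8-C4. C4 carries one hydrogen, and C8 carries a pentafluorophenyl group, an aryl ring with fluorine on all five of its remaining positions. That aryl ring takes no part in the bond changes as drawn.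

Two single bonds break: C9-S5 at sulfur and C7-O6 at oxygen. These are the two ring bonds that tie the sulfur unit to the carbon chain. The chain C9, C8, C4, C7 stays intact, while the bonds along it are rewritten: C9-C8 rises to a double bond, C4-C7 rises to a double bond, and C8-C4 drops to a single bond. In the same step O6-S5 rises to a double bond. The sulfur dioxide `O=[S:5]=[O:6]` departs with S5 doubly bonded to both oxygens. The diene `[CH2:7]=[CH:4][C:8](=[CH2:9])c1c(F)c(F)c(F)c(F)c1F` is an open chain with methylene ends at C9 and C7, and its aryl group stays on C8.

Geometries from B3LYP-D3(BJ)/def2-SVP; on them electronic energies in the gas phase, barriers from the reactant at its lowest located minimum. The path computed for this step runs through the exo saddle point, though the endo one is lower in energy. 22.1 kcal/mol at B3LYP-D3(BJ)/def2-SVP, 26.9 kcal/mol at ωB97M-V/def2-TZVP: this step's barrier moves by +4.8 kcal/mol between the two. Over 82 steps of the class, computed alike, that change has a median of +5.3 kcal/mol; its middle eight tenths run from +3.5 kcal/mol to +8.0 kcal/mol: this step lies inside that span. The barrier at B3LYP-D3(BJ)/def2-SVP with the class's median added came within 2.7 kcal/mol of the barrier at ωB97M-V/def2-TZVP in eight of ten or more of these steps: allow for as much on a next step of the class. On this step itself 22.1 kcal/mol with the median added gives 27.4 kcal/mol, 0.5 kcal/mol from the 26.9 kcal/mol at ωB97M-V/def2-TZVP: within that allowance; with nothing added the two barriers lie 4.8 kcal/mol apart; this step is itself among the 82 steps counted.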